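Start with the groups on the reacting atoms, as drawn: `[H]/N=[CH:3]/[N:7](N)[C:2](=C)[NH:8]C>>[H]/N=[CH:3]/[NH:8]C.C=[C:2]=[N:7]N`. What changes in this step is this: a carbon-nitrogen bond forms, two carbon-nitrogen bonds break and a carbon-nitrogen single bond becomes a double bond; the class of this step holds steps that start from one molecule, taken from a public data set and computed anew, that share one pattern of such changes with it. Membership goes by the changing bonds and by which of them share an atom, not by what else the molecule bears; the largest member has 10 non-hydrogen atoms. What sits at C3? One hydrogen, a double bond to an imine nitrogen, and a single bond to N7. And N7? It bears an amino group and links C3 to C2. C2 carries a methylene group through a double bond and holds N8 as its third neighbour. N8 bears one hydrogen and a methyl group. Which bonds change, and between which atoms? N7-C3 breaks and N8-C2 breaks. N8-C3 forms, and N7-C2 rises to a double bond. How are the four reacting atoms arranged at the saddle point? C3, N7, C2 and N8 form a ring of four atoms there. What is new at the end? Two separate molecules stand where there was one. In one, C3 now bears N8 in place of N7. In the other, C2 bears two double bonds, one to N7 and one to its methylene carbon. One level throughout, B3LYP-D3(BJ)/def2-SVP, gas phase, geometries and harmonic frequencies included; in this class one molecule passes through the saddle point; each barrier is taken from the minimum at the reactant end of the path. A barrier with zero-point energy is the electronic barrier plus the change in the energy that vibrations retain at absolute zero. This step has an electronic barrier of 79.5 kcal/mol; with zero-point energy it stands at 77.3 kcal/mol: a correction of -2.2 kcal/mol. 156 steps of the class are counted: their median correction is -2.5 kcal/mol, and four of five run from -3.6 kcal/mol to -1.6 kcal/mol; this step's correction lies inside that range. To estimate a further step of this class, take 2.5 kcal/mol off its electronic barrier and expect to be within 1.1 kcal/mol, as for at least four in five counted steps. 79.5 kcal/mol less 2.5 kcal/mol leaves 77.0 kcal/mol; computed: 77.3 kcal/mol; the gap, 0.3 kcal/mol, lies inside the margin.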